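Student: How can I put a number on the barrier for moving a hydrogen from the methyl group on nitrogen to the neighbouring ring nitrogen, before I have a calculation of my own?

Tutor: Begin with the two drawings, and leave the numbers for later. The reactant is `Cc1ccn(C)n1`, written with labels as `C[c:3]1ccn([CH3:4])[n:1]1`. It is a ring of five atoms in which two nitrogens stand side by side. One of these nitrogens carries the carbon C4, and C4 holds the hydrogen H4. The other nitrogen is N1, which has no hydrogen and is joined to the ring carbon C3; C3 carries a methyl group of its own. Now look at the product, `C[c:3]1cc[n+]([CH2-:4])[nH:1]1`. The former H4 stands on N1. C4 has kept two hydrogens and is drawn with a negative formal charge, and the nitrogen beside it is drawn with a positive one. Reading the two drawings against each other, C4-H4 breaks and N1-H4 forms, and the hydrogen has moved across the nitrogen that lies between C4 and N1. At the transition state the reacting atoms form a ring of four atoms.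

How high is the climb for this hydrogen shift? A convention is needed before an energy is named: the level is ωB97M-V/def2-TZVP//B3LYP-D3(BJ)/def2-SVP in the gas phase and the energies are given in electronic energy, unless something else is named; a barrier is counted from the minimum at the reactant end of the path. For this reaction the calculation finds a barrier of 69.9 kcal/mol in electronic energy above the minimum at the reactant end of the path at ωB97M-V/def2-TZVP//B3LYP-D3(BJ)/def2-SVP in the gas phase. And where does the path end? At the far side stands a reaction energy of 59.0 kcal/mol in electronic energy between the minima at the two ends of the path at ωB97M-V/def2-TZVP//B3LYP-D3(BJ)/def2-SVP in the gas phase. On the place of the summit along the path, the saddle point is late.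

Now to your real question: what is there to lean on when such a calculation is missing? One can turn to a class of related reactions.

The class is defined by the bonds that form, break and change their bond order (N1-H4 forms, C4-H4 breaks, and C3-N1 changes its bond order), by one reactant molecule and by the data set of Grambow, Pattanaik and Green, computed anew at B3LYP-D3(BJ)/def2-SVP; nothing else is shared by rule. The numbers of the class are counted over 52 of the reactions of this class from the data set of Grambow, Pattanaik and Green that we have computed anew, drawn by lot, each with a path of our own that joins its two ends.

The anchor is a median barrier of the class of 75.6 kcal/mol in electronic energy above the minimum at the reactant end of the path. Toward the bottom of the spread lies a 10th-percentile barrier of the class of 66.1 kcal/mol. The reaction energies have their own middle value, a median reaction energy of the class of 49.7 kcal/mol in electronic energy. What does the card say for our pyrazole when our pyrazole itself is held back? In the comparison, the class card's estimate of 75.7 kcal/mol for the barrier in electronic energy above the minimum at the reactant end of the path at ωB97M-V/def2-TZVP//B3LYP-D3(BJ)/def2-SVP in the gas phase, made without this reaction, came out 5.8 kcal/mol too high. How good is such a card when it is tested on its own members? The test yields a mean absolute error of 7.1 kcal/mol for the card's own estimate of the barrier in electronic energy (the median of the other members), each member left out in turn, and for 25% of the members the left-out estimate lies within two kcal/mol of the calculated barrier.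

The same can be done for the geometry of the summit. For the breaking bond the class has a median C4-H4 length of 1.39 Å at the transition states of the class, and for the forming bond a 10th-percentile N1-H4 length of 1.14 Å. What does the optimised saddle point of this reaction have? It shows N1-H4 at 1.16 Å and C4-H4 at 1.78 Å at the transition state. Set against these lengths, the class card's estimate of 1.19 Å for N1-H4 at the transition state, made without this reaction, came out 0.03 Å too long, and the class card's estimate of 1.39 Å for C4-H4 at the transition state, made without this reaction, came out 0.39 Å too short.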